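`CC(C)[C:1](=[O:2])[CH2:6][SiH:3](C)C`

An isopropyl group and a doubly bonded oxygen, O2, sit on C1 of the ketone `CC(C)[C:1](=[O:2])[CH2:6][SiH:3](C)C`; C1 is also bonded to C6, a methylene carbon that carries the silicon atom Si3, and Si3 in turn bears two methyl groups and one hydrogen. Labelled on the reacting atoms, the step is `CC(C)[C:1](=[O:2])[CH2:6][SiH:3](C)C>>CC(C)[C:1]([O:2][SiH:3](C)C)=[CH2:6]`. As drawn, from left to right, this step is a 1,3-shift of a silyl group from carbon to oxygen. The product `[CH2:6]=[C:1]([O:2][SiH:3](C)C)C(C)C` is a silyl enol ether, in which O2 stands between C1 and Si3 and C6 is a methylene end. Si3 passes from C6 to O2: the Si3-O2 bond is new on the product side, and the Si3-C6 bond is gone. C6-C1 rises to a double bond, and C1-O2 drops to a single bond. By reaction energy is meant the difference between the reactant and the product, each at its lowest located minimum; all energies are electronic energies in the gas phase; one set of geometries, optimised at B3LYP-D3(BJ)/def2-SVP, serves both levels. From B3LYP-D3(BJ)/def2-SVP to B3LYP-D3(BJ)/def2-TZVP this step's reaction energy goes from -7.5 kcal/mol to -9.7 kcal/mol: a shift of -2.2 kcal/mol. Within the class, over 203 counted steps, the shift has a median of -2.5 kcal/mol, eight of ten from -3.3 kcal/mol to -1.8 kcal/mol; among those counted, this step lies inside that span. For a further step in this class, the estimate of the reaction energy at B3LYP-D3(BJ)/def2-TZVP is the value at B3LYP-D3(BJ)/def2-SVP less 2.5 kcal/mol, give or take 0.8 kcal/mol (how far the span above reaches from its median); that margin is on the change of level alone. Applied to this step, the rule turns -7.5 kcal/mol into -10.0 kcal/mol (less 2.5 kcal/mol), where B3LYP-D3(BJ)/def2-TZVP gives -9.7 kcal/mol; the difference, 0.3 kcal/mol, is inside the margin.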